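Bonds to sort out in `CO[C:9]1=[CH:1][C:2](=O)[C@@H:5]1C1OCCO1>>CO/[C:9]([CH:1]=[C:2]=O)=[CH:5]/C1OCCO1`: C2-C5 breaks, and no new bond forms between atoms that were apart. The rest is order bookkeeping around the ring. C2-C1 rises to a double bond. C9-C5 rises to a double bond. C1-C9 drops to a single bond.

Read the reactant properly: `CO[C:9]1=[CH:1][C:2](=O)[C@@H:5]1C1OCCO1` is a cyclobutenone, a four-membered ring of C9, C1, C2 and C5. C9 carries the methoxy group and is doubly bonded to C1, which carries one hydrogen. C2 is the ketone carbon. C5 closes the ring back to C9 and carries one hydrogen and the dioxolanyl group, a five-membered ring with two oxygens. C5 is the one stereocentre as drawn.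

Two curved arrows cover the electrons: the pair of C2-C5 goes into C9-C5, and the pi pair of C1-C9 goes into C2-C1. The methoxy group and the dioxolanyl group stay out of it, and neither has a bond on the list of changes.

Now the product, `CO/[C:9]([CH:1]=[C:2]=O)=[CH:5]/C1OCCO1`, an open chain. C2 keeps its oxygen and has double bonds on both sides, to that oxygen and to C1, so it is a ketene carbon. C1 still holds its hydrogen and links the ketene to C9 through a single bond. C9-C5 is now the alkene, drawn with the methoxy group on C9 trans to the dioxolanyl group on C5. The stereocentre at C5 is gone. Both sides have the same formula, so this is an isomerisation: one ring opens, and the dioxolanyl ring stays as drawn.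

How high is the barrier to opening the ring?

Energies are electronic, at B3LYP-D3(BJ)/def2-SVP; the barrier is counted from the minimum at the reactant end of the path; each number in a solvent rests on single points at the gas-phase geometries and is set against the gas phase; 0.5 kcal/mol or less counts as about the same.

The calculation gives a barrier of 26.5 kcal/mol in the gas phase for this ring opening.

Acetonitrile raises the barrier by 2.1 kcal/mol in the conductor-like model and raises it by 2.2 kcal/mol in SMD.

Toluene raises the barrier by 1.2 kcal/mol in the conductor-like model and raises it by 1.5 kcal/mol in SMD.

Of the two solvents in the conductor-like model, acetonitrile gives the higher barrier, by 0.9 kcal/mol.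

Charges are IAO charges.

The labelled atoms are C9, C1, C2 and C5, the atoms of the cyclobutenone ring as drawn, and at them C2-C5 breaks, C2-C1 rises to a double bond, C9-C5 rises to a double bond and C1-C9 drops to a single bond.

The labelled atoms bear 0.25 e more charge, whatever its sign, at the transition state than at the reactant end of the path.

Of every 100 steps computed alike whose labelled atoms bear over 0.10 e more charge, signs aside, at the transition state, acetonitrile in the conductor-like model lowers the barrier in 73, leaves it about the same in 20 and raises it in 7: this step is one of the 7 with the higher barrier; in SMD acetonitrile raises this step's barrier.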